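`C=CC[N+:8](=[CH2:1])[O-:5].O=C1OC[CH:6]=[CH:9]1>>C=CC[N:8]1[CH2:1][C@H:6]2COC(=O)[C@H:9]2[O:5]1`

`c1ccc([N+:8](=[CH2:1])[O-:5])cc1.O=C1OC[CH:6]=[CH:9]1>>O=C1OC[C@@H:6]2[CH2:1][N:8](c3ccccc3)[O:5][C@H:9]12`

As drawn, from left to right, either reaction is a 1,3-dipolar cycloaddition of a nitrone to an alkene.

Same in both: the alkene partner, a lactone with a five-membered ring. That ring holds a double bond between C6 and C9; C9 is attached to the carbonyl carbon, and C6 to the ring methylene that carries the ring oxygen. Also the same: the nitrone core of three atoms, C1, N8 and O5. C1 is a bare methylene end, double-bonded to N8, which has a formal plus charge, and O5 sits on N8 with a formal minus charge.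

The bond changes are shared too. Two bonds form: C1-C6 and O5-C9. C1-N8 drops to a single bond, and C6-C9 drops to a single bond. Nothing is drawn as breaking outright. N8 and O5 end up neutral.

The one change is the group on N8. The allyl member has an allyl group there, joined through its methylene carbon and ending in a terminal alkene. The phenyl member has a phenyl group there, a benzene ring joined directly through one ring carbon. In both, the group sits on the dipole's middle atom: N8 forms neither new bond, but it is directly bonded to C1 and O5, the two dipole atoms that do.

Each product is a bicycle. The new five-membered ring runs N8, C1, C6, C9, O5 and back to N8, and it is fused to the lactone along C6-C9. N8 still carries its allyl or phenyl group, drawn intact.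

Each structure is the one optimised at B3LYP-D3(BJ)/def2-SVP, whatever the level of its energy; no lower barrier is named where the two lie within 1.0 kcal/mol; the kind of energy and the medium stay the same throughout: electronic energy, in the gas phase; the zero of both barriers is the separated molecules.

At M06-2X/def2-TZVP the calculation gives 13.0 kcal/mol for the allyl member and 9.6 kcal/mol for the phenyl member: the phenyl member has the lower barrier, by 3.4 kcal/mol.

At ωB97M-V/def2-TZVP one finds a barrier of 12.1 kcal/mol for the allyl member and of 8.7 kcal/mol for the phenyl member: the two lie 3.4 kcal/mol apart, and the phenyl member has the lower barrier.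

With the change of level the allyl member's barrier moves by -0.9 kcal/mol and the phenyl member's by -0.9 kcal/mol; the gap, the phenyl member's barrier less the allyl member's, stays at -3.4 kcal/mol: unchanged to the tenth.

With 268 pairs of 330 reactions of this class counted, 0.7 kcal/mol is the median size of a barrier's move and 0.2 kcal/mol that of a gap's; eight of ten gaps move by 0.5 kcal/mol or less; among the 170 pairs with a called gap at M06-2X/def2-TZVP the order is the same at ωB97M-V/def2-TZVP for 159, the other way round for none and too close to call for 11; this pair is one of those counted.

As for a further pair of this class, the gap at M06-2X/def2-TZVP carries over to ωB97M-V/def2-TZVP as it is, within 0.5 kcal/mol in eight cases of ten; the barriers themselves move at least twice as far: 0.7 kcal/mol in the median against 0.2 kcal/mol; these numbers are on the change of level alone, not on how true either level is.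

Worked on this pair: a move of 0.0 kcal/mol, within the allowance of 0.5 kcal/mol; and the order stands: the lower barrier is the phenyl member's at M06-2X/def2-TZVP and at ωB97M-V/def2-TZVP.

How often such an estimate holds was counted on some computed cases of the class; for further cases it may hold less often.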